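`O=[C:2]=[C:9](Cl)Cl.CC(C)(C(F)(F)F)[C:6]#[CH:5]`

The question is how high the barrier of this step stands, and what number each kind of energy assigns to one and the same saddle point.

One partner carries two chlorine atoms on C9, and C9 is double-bonded to C2, which also bears the oxygen. The other partner ends in C5, which carries a hydrogen, while C6 bears a carbon with two methyl groups and a trifluoromethyl group. The reaction as drawn is `O=[C:2]=[C:9](Cl)Cl.CC(C)(C(F)(F)F)[C:6]#[CH:5]>>CC(C)(C(F)(F)F)[C:6]1=[CH:5][C:2](=O)[C:9]1(Cl)Cl`. As drawn, from left to right, this step is a [2+2] cycloaddition of a ketene with an alkyne to a cyclobutenone. The new bonds are C9-C6 and C2-C5. C9-C2 drops to a single bond, and C5-C6, triple in the starting molecule, is double in the product. The product holds a four-membered ring that keeps the carbon-oxygen double bond.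

How high does the saddle point lie on the way to that ring? Which way does the number go as each further term joins the bare electronic energy? How much energy separates the two ends of the path?

Unless something else is named, barriers are counted from the separated molecules and given in electronic energy, in the gas phase, at ωB97M-V/def2-TZVP//B3LYP-D3(BJ)/def2-SVP. On that footing the calculation gives a 16.7 kcal/mol barrier above the separated molecules, in electronic energy at ωB97M-V/def2-TZVP//B3LYP-D3(BJ)/def2-SVP in the gas phase. This bare electronic energy is the starting point for every other kind.

The next term is the zero-point energy. Zero-point energy is the vibrational energy that a molecule keeps in its lowest vibrational state. With this term the step has a 16.9 kcal/mol barrier above the separated molecules, in electronic energy with zero-point energy at ωB97M-V/def2-TZVP//B3LYP-D3(BJ)/def2-SVP in the gas phase. The barrier, counted from the separated molecules, moves by 0.2 kcal/mol when electronic energy with zero-point energy takes the place of electronic energy at B3LYP-D3(BJ)/def2-SVP in the gas phase: the two values count as about the same.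

Enthalpy is the next kind of energy, and the step then has a 16.7 kcal/mol barrier above the separated molecules, in enthalpy at ωB97M-V/def2-TZVP//B3LYP-D3(BJ)/def2-SVP in the gas phase. The barrier, counted from the separated molecules, moves by 0.0 kcal/mol when enthalpy takes the place of electronic energy at B3LYP-D3(BJ)/def2-SVP in the gas phase: the two values count as about the same.

The next kind is free energy, where the calculation arrives at a 28.8 kcal/mol barrier above the separated molecules, in free energy (harmonic, 1 atm) at ωB97M-V/def2-TZVP//B3LYP-D3(BJ)/def2-SVP in the gas phase. The barrier, counted from the separated molecules, rises by 12.1 kcal/mol when free energy (harmonic, 1 atm) takes the place of electronic energy at B3LYP-D3(BJ)/def2-SVP in the gas phase.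

The low vibrational modes can be handled in a second way, and this choice stands open within free energy. With that treatment the step carries a 30.2 kcal/mol barrier above the separated molecules, in free energy (low modes after Grimme, 1 atm) at ωB97M-V/def2-TZVP//B3LYP-D3(BJ)/def2-SVP in the gas phase. The barrier, counted from the separated molecules, rises by 13.5 kcal/mol when free energy (low modes after Grimme, 1 atm) takes the place of electronic energy at B3LYP-D3(BJ)/def2-SVP in the gas phase.

The standard state is the remaining choice. With harmonic modes the change of standard state leads to a 26.9 kcal/mol barrier above the separated molecules, in free energy (harmonic, 1 M) at ωB97M-V/def2-TZVP//B3LYP-D3(BJ)/def2-SVP in the gas phase. With the low modes after Grimme the saddle point stands at a 28.4 kcal/mol barrier above the separated molecules, in free energy (low modes after Grimme, 1 M) at ωB97M-V/def2-TZVP//B3LYP-D3(BJ)/def2-SVP in the gas phase.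

There remains the place where the step leads. The path has a reaction energy that comes to -52.4 kcal/mol between the minima at the two ends of the path, in electronic energy at ωB97M-V/def2-TZVP//B3LYP-D3(BJ)/def2-SVP in the gas phase. The step shows a reaction energy that comes to -53.8 kcal/mol between the minima at the two ends of the path, in electronic energy at B3LYP-D3(BJ)/def2-SVP in the gas phase.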